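Let us begin with what the forecaster could see: the structures, the bonds that change, the level, the medium and the question. What could it not see? Any number of the calculation.

Here is the step, as you would read it: `c1(F)c(cc(F)c([c:9]1[O-:2])F)C(c1ccc(s1)-c1ccc(OS(=O)(=O)N)cc1)=O.c1c([CH2:7][Br:6])ccc(F)c1>>O=S(Oc1ccc(cc1)-c1ccc(C(=O)c2cc(F)c([c:9](c2F)[O:2][CH2:7]c2ccc(cc2)F)F)s1)(=O)N.[Br-:6]`. The drawing shows an SN2 attack on an alkyl halide by an aryloxide.

Read the left side with me. O2 is bonded to C9 and bears the negative charge, and the ring of C9 carries three fluorines and the ketone. C7 is the methylene carbon of the fluorobenzyl bromide, and it holds Br6. On the right side, O2-C7 forms and C7-Br6 breaks, and bromide stands alone.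

What would you make of that oxygen? The forecaster judged that O2 would be a poor nucleophile for a phenoxide. It reasoned that the ring fluorines and the ketone would pull the negative charge away. An anion stabilised in this way should give the step little driving force. The benzylic carbon should partly compensate through overlap with its ring. Bromide should also be a good leaving group. The forecaster expected the delocalised charge to raise the barrier all the same. And the lengths? The forecaster expected C7-Br6 to be stretched beyond its normal length. It expected O2-C7 to be well beyond a finished ether bond.

Now for the calculation. Both energies and geometries come from the neural network potential OrbMol v2. Gas-phase electronic energy is meant, measured from the two partners' complex, unless said otherwise.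

How high is the step, then? The computation shows a 17.1 kcal/mol barrier, and the blind forecast of 17.0 kcal/mol for the barrier came out 0.1 kcal/mol too low. The barrier belongs to one initial conformer.

How much charge has moved between your two partners? The charges and the Wiberg bond orders stem from GFN2-xTB. The substrate has given up charge at the saddle point, and the fluorobenzyl bromide has taken up charge at the transition state.

What about the bonds themselves? In that one structure you can read O2-C7 with a bond order of 0.27 at the saddle, C7-Br6 with a bond order of 0.52 and C9-O2 with a bond order of 1.35.

Now for the distances. Take the bond to bromine, with C7-Br6 at 1.97 Å at the reactant end of the path. Beside it you have a C7-Br6 length of 2.44 Å at the transition state, and the forecast of 2.42 Å for C7-Br6 turned out 0.02 Å too short.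

Turn to the ether linkage, with O2-C7 at 1.44 Å at the path's product end. Set against that stands O2-C7 measuring 2.05 Å in the transition state, and the guess of 2.02 Å for O2-C7 was 0.03 Å too short. The potential was trained to match ωB97M-V in def2-TZVPD.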